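What does this step do to its atoms, and how far apart do its two computed barriers stand?

Let us begin with the drawing: `COC(=O)[C:9]#[N+:2][N-:6]C.C[C:7](c1cccs1)=[O:1]>>COC(=O)[C:9]1=[N:2][N:6](C)[C@:7](C)(c2cccs2)[O:1]1`. As drawn, from left to right, this step is a 1,3-dipolar cycloaddition of a nitrile imine to a carbonyl group.

Look at what sits on the reacting atoms. The nitrile imine has a methyl ester group on C9, the carbon end of its three-atom chain, and a methyl group on N6, the nitrogen at the other end. C9 is joined to N2 by a triple bond, and N2 is joined to N6 by a single bond. N2 carries the formal positive charge and N6 the formal negative charge. In the ketone, C7 is double-bonded to O1, and it bears a methyl group and a thiophene ring, attached through the ring carbon beside sulfur.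

Two bonds form, and each end of the chain takes one atom of the carbonyl group: C9-O1 closes at one end and N6-C7 at the other. O1-C7 drops to a single bond, and C9-N2 is drawn as a double bond in the product. What is new in the product is a five-membered ring of O1, C9, N2, N6 and C7, with no formal charges. C7 now bears O1, N6, its methyl group and the thiophene ring, and it is drawn as a stereocentre.

Counted from the separated molecules: electronic energies, gas phase, geometries from B3LYP-D3(BJ)/def2-SVP throughout. 4.1 kcal/mol at B3LYP-D3(BJ)/def2-SVP, 9.6 kcal/mol at ωB97M-V/def2-TZVP: this step's barrier moves by +5.5 kcal/mol between the two. The moves of 60 steps computed alike in its class have the median +2.9 kcal/mol; eight of ten are found in the span from +1.6 kcal/mol to +4.7 kcal/mol: this step lies over the upper end of that span. Take the barrier at B3LYP-D3(BJ)/def2-SVP of a next step computed alike and add the median of its class; the barrier at ωB97M-V/def2-TZVP should lie within 1.8 kcal/mol of that: for eight of ten or more of the counted steps the allowance was enough. Before anything is added, this step's two barriers stand 5.5 kcal/mol apart; adding the median gives 7.0 kcal/mol and leaves 2.6 kcal/mol: outside the allowance. None of the 60 steps counted is this step.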